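How high is the barrier of this step, and which of the several numbers do I call the barrier?

Let us look at the drawing before any number: `C1CC1[C:8]#[N+:7][O-:9].CCOC(=O)[C:6]#[CH:5]>>CCOC(=O)[c:6]1[o:9][n:7][c:8](C2CC2)[cH:5]1`. The cyclopropyl group sits on C8, and C8 is triple-bonded to N7, which carries O9. N7 bears the formal positive charge and O9 the formal negative one. In the other partner, C6 carries the ester group, C6 is triple-bonded to C5, and C5 holds the terminal hydrogen. C8-C5 and O9-C6 are the two bonds that must form. The product ring contains C5, C6, O9, N7 and C8, so the ester group ends up on the ring carbon bonded to O9.

As drawn, from left to right, this step is a 1,3-dipolar cycloaddition of a nitrile oxide to an alkyne.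

Now think ahead as someone without a computer would. The forecaster reasoned that the ester group should activate the alkyne. The forecaster thought the cyclopropyl group should help a little. It reasoned that bending the nitrile oxide fragment from linear should cost energy. Bringing two molecules together should also cost them freedom of motion. For the far end of the path, the forecaster expected two pi bonds to be traded for two new sigma bonds. It expected the new five-membered ring to bring stabilization from its conjugated sextet.

Your second question matters now, because one saddle point can be quoted as several numbers, all of them correct. Energies are given in electronic energy at ωB97M-V/def2-TZVP//B3LYP-D3(BJ)/def2-SVP in the gas phase and a barrier is counted from the separated molecules, unless something else is named. On that convention, the calculation gives a barrier of 11.6 kcal/mol at ωB97M-V/def2-TZVP//B3LYP-D3(BJ)/def2-SVP in the gas phase, in electronic energy, above the separated molecules. The blind forecast of 12.0 kcal/mol for the barrier in electronic energy above the separated molecules at ωB97M-V/def2-TZVP//B3LYP-D3(BJ)/def2-SVP in the gas phase lies 0.4 kcal/mol over the calculated value and counts as a hit.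

Let us now go through the kinds of energy, one at a time. With zero-point energy included, the saddle point stands at a barrier of 12.1 kcal/mol at ωB97M-V/def2-TZVP//B3LYP-D3(BJ)/def2-SVP in the gas phase, in electronic energy with zero-point energy, above the separated molecules. In enthalpy, the figure is a barrier of 11.9 kcal/mol at ωB97M-V/def2-TZVP//B3LYP-D3(BJ)/def2-SVP in the gas phase, in enthalpy, above the separated molecules. Free energy brings a barrier of 23.9 kcal/mol at ωB97M-V/def2-TZVP//B3LYP-D3(BJ)/def2-SVP in the gas phase, in free energy (harmonic, 1 atm), above the separated molecules. Treating the low modes separately brings a barrier of 25.3 kcal/mol at ωB97M-V/def2-TZVP//B3LYP-D3(BJ)/def2-SVP in the gas phase, in free energy (low modes after Grimme, 1 atm), above the separated molecules.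

The standard state of a free energy for dissolved molecules is the fixed concentration at which each species is taken to be present. On that footing, the harmonic treatment comes to a barrier of 22.0 kcal/mol at ωB97M-V/def2-TZVP//B3LYP-D3(BJ)/def2-SVP in the gas phase, in free energy (harmonic, 1 M), above the separated molecules. The Grimme treatment comes to a barrier of 23.4 kcal/mol at ωB97M-V/def2-TZVP//B3LYP-D3(BJ)/def2-SVP in the gas phase, in free energy (low modes after Grimme, 1 M), above the separated molecules.

Finally, let us see where the step leads. The path has a reaction energy of -82.4 kcal/mol at ωB97M-V/def2-TZVP//B3LYP-D3(BJ)/def2-SVP in the gas phase, in electronic energy, between the minima at the two ends of the path. The same path shows a reaction energy of -76.8 kcal/mol at B3LYP-D3(BJ)/def2-SVP in the gas phase, in electronic energy, between the minima at the two ends of the path. The separated molecules give a reaction energy of -87.9 kcal/mol at ωB97M-V/def2-TZVP//B3LYP-D3(BJ)/def2-SVP in the gas phase, in electronic energy, between the separate, relaxed molecules of the two sides. The blind forecast of -66.0 kcal/mol for the reaction energy in electronic energy between the separate, relaxed molecules of the two sides at ωB97M-V/def2-TZVP//B3LYP-D3(BJ)/def2-SVP in the gas phase lies 21.9 kcal/mol over the calculated value.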